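Look at the reactant, `C[C:6](N)([CH:5]=O)[NH2:1]`, and see what sits on the reacting atoms. C6 bears a methyl group, two amino groups and the formyl carbon C5. One of those amino nitrogens is N1, and it bears H1. The products are `[H]/[N:1]=[C:6](\C)N` and `O=[CH2:5]`.

Which bonds have to change? Compare the two drawings. N1-H1 breaks, C6-C5 breaks, and C5-H1 forms. C6-N1 rises to a double bond. The reacting atoms N1, C6, C5 and H1 form a ring of four atoms at the transition state.

What would you expect from the structures alone? A forecaster who saw nothing else reasoned that a hydrogen shift in such a small ring should be costly. It argued that the two nitrogens on C6 could support positive character there as the carbon-carbon bond cleaves. It thought that the formyl unit could accept some negative character with help from its carbonyl group. The forecaster concluded that these two features should bring the barrier below that of an unactivated case. It pictured a saddle point with C6-C5 heavily stretched, and it expected H1 to be partly attached to N1 and some distance from C5. The cleavage of C6-C5 should therefore be further along than the formation of C5-H1 at the saddle point.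

The saddle point and the energies are the RGD1 data set's: electronic energies at B3LYP-D3/TZVP in the gas phase, each side as the set optimised it, each molecule on its own. The set assigned the saddle point to this reaction with a trained classifier and reports no path followed from it at a DFT level. Bond orders (Wiberg, IAO basis) and IAO charges are ours, at B3LYP-D3(BJ)/def2-SVP on the set's geometries.

How long are the changing bonds at the saddle point? The optimised structure has 1.29 Å for C5-H1 and 1.48 Å for N1-H1 and 1.79 Å for C6-C5 at the transition state. For the carbon-carbon bond, the forecast of 2.20 Å for C6-C5 came out 0.41 Å too long. The forecast of 1.55 Å for C5-H1 came out 0.26 Å too long.

How far has each bond come? In bond orders you find a bond order of 0.57 for C6-C5 and a bond order of 0.52 for C5-H1. Turning to these two bonds side by side: the forecast that C6-C5 would be further along than C5-H1 at the transition state does not hold: at the transition state, C5-H1 is further along than C6-C5; by the shares of their change, 57% for C5-H1 and 38% for C6-C5. For the bond from nitrogen to hydrogen, N1-H1 stands at 67% of its change in bond order. Which side does the saddle point look like? Over the whole set, the three forming and breaking bonds have made 54% of their change in bond order on average, and the transition state is central.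

How high is the climb? The calculation finds an 83.2 kcal/mol barrier above the reactant. On this height, the blind forecast of 50.0 kcal/mol for the barrier came out 33.2 kcal/mol too low. How do the two sides compare? Between them stands a reaction energy that comes to 11.1 kcal/mol. For the way back, amidine plus formaldehyde, you have a 72.1 kcal/mol reverse barrier above the separate products.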